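`C[C:5]([CH:8]=[CH2:1])=[CH2:3].N#C[C:6]#[CH:7]>>C[C:5]1=[CH:8][CH2:1][C:6](C#N)=[CH:7][CH2:3]1`

`O=S(=O)(c1ccccc1)[C:5]([CH:8]=[CH2:1])=[CH2:3].N#C[C:6]#[CH:7]>>N#C[C:6]1=[CH:7][CH2:3][C:5](S(=O)(=O)c2ccccc2)=[CH:8][CH2:1]1`

The two reactions drawn here belong to one class: read from left to right, each is a Diels-Alder reaction with an alkyne as the dienophile.

One change between the two structures: the group on C5. It is a methyl group in the methyl member and a phenylsulfonyl group in the phenylsulfonyl member, attached through sulfur, which also carries two oxygens and a phenyl ring. Everything else in the drawings is shared. The methyl member's diene is isoprene. The phenylsulfonyl member's diene has the same four-carbon chain, running C1, C8, C5, C3, with C1-C8 and C5-C3 as its double bonds. The dienophile in both is cyanoacetylene: C6 carries the cyano group, C7 carries a hydrogen, and C6-C7 is the triple bond.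

Two new bonds form in each reaction: C1-C6 closes at one end of the diene and C3-C7 at the other. Nothing is drawn as breaking. C1-C8 drops to a single bond, C5-C3 drops to a single bond, and C8-C5 rises to a double bond. C6-C7 is drawn as a double bond in the product.

C5 is an inner carbon of the diene. The changed group therefore sits on an atom that takes part in neither new bond, directly next to C3, which gains the C3-C7 bond.

Each product is a six-membered ring, a cyclohexadiene, running C5, C8, C1, C6, C7, C3. Its double bonds are C8-C5 and C6-C7, and C1 and C3 are methylene carbons. The cyano group stands on C6, and the methyl or phenylsulfonyl group stands on C5.

Every barrier below is an electronic energy at B3LYP-D3(BJ)/def2-SVP; the energies in both media rest on the geometries optimised in the gas phase; a barrier means, for both members, the height above the separated molecules; which barrier is the lower is said only for gaps over 1.0 kcal/mol.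

The barriers in the gas phase are 13.3 kcal/mol for the methyl member and 10.3 kcal/mol for the phenylsulfonyl member: the phenylsulfonyl member has the lower barrier, by 3.0 kcal/mol.

For the methyl member the barrier in a conductor-like polarizable continuum model of toluene is 12.8 kcal/mol, for the phenylsulfonyl member it is 10.0 kcal/mol, a gap of 2.8 kcal/mol with the phenylsulfonyl member as the lower.

Between the gas phase and the conductor-like model of toluene the two barriers move by -0.5 kcal/mol (the methyl member) and -0.3 kcal/mol (the phenylsulfonyl member); the phenylsulfonyl member's barrier less the methyl member's makes a gap of -3.0 kcal/mol before the change and of -2.8 kcal/mol after, a move of 0.2 kcal/mol.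

Over 210 counted pairs, made of 233 reactions of this class, barriers move by 0.3 kcal/mol in the median, gaps by 0.2 kcal/mol, each taken without its sign; in eight of ten pairs the gap moves by 0.5 kcal/mol at most; of the 135 pairs with a called gap in the gas phase the order is the same in the conductor-like model of toluene for 126, the other way round for none and too close to call for 9; the class's count takes in this pair too.

For a further pair of this class, the gap in the conductor-like model of toluene is estimated as the gap in the gas phase, plus or minus 0.5 kcal/mol in eight cases of ten; a barrier by itself moves by 0.3 kcal/mol in the median, more than a gap (0.2 kcal/mol) but less than twice as far; these numbers leave aside how near the continuum model comes to the truth.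

This pair's own move of the gap, 0.2 kcal/mol, lies within the 0.5 kcal/mol that covers eight cases of ten; the order of the two holds, with the phenylsulfonyl member the lower in the gas phase as in the conductor-like model of toluene.

How often such an estimate holds was counted on some computed cases of the class; for further cases it may hold less often.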